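`FC(F)(F)[C:8]1=[CH:9][C@@H:6](C2CC2)[O:2]1>>FC(F)(F)[C:8](/[CH:9]=[CH:6]/C1CC1)=[O:2]`

`CC(=O)c1ccc([C@H:6]2[CH:9]=[C:8](C(F)(F)F)[O:2]2)cc1>>CC(=O)c1ccc(/[CH:6]=[CH:9]/[C:8](C(F)(F)F)=[O:2])cc1`

The pair shown is made of two reactions of a single class: from left to right as drawn, a four-electron ring opening of a 2H-oxete each time.

The two drawings differ in one group, the one on C6: the cyclopropyl member has a cyclopropyl ring there, the 4-acetylphenyl member a 4-acetylphenyl ring. On the left-hand side of each reaction stands a four-membered ring made of O2, C6, C9 and C8, with a double bond between C8 and C9 and a trifluoromethyl group on C8. On the right-hand side stands an open chain: a trifluoromethyl ketone, with O2 on C8 and an alkene between C9 and C6, drawn trans. The bond changes are the same in both members. O2-C6 breaks, and the ring is gone. O2-C8 rises to a double bond, the carbonyl of the ketone. C9-C6 rises to a double bond. C8-C9 drops to a single bond.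

The changed group sits directly on C6 on both sides, so it stands on an atom whose bonds change: on the left, C6 is in the ring, and on the right it is one end of the alkene. In the cyclopropyl member, a carbon of the three-membered ring is attached to C6. In the 4-acetylphenyl member, a carbon of the benzene ring is attached to C6. The acetyl group stands on the ring carbon opposite that attachment point, further off from the atoms whose bonds change.

Neither the kind of energy nor the medium changes: each number is an electronic reaction energy in the gas phase; the four numbers rest on the structures optimised at B3LYP-D3(BJ)/def2-SVP; right-hand side less left-hand side, taken between the reactant and the product, each at its lowest located minimum: that is either member's reaction energy; a difference of 1.0 kcal/mol or less is too close to call; above that, the lower reaction energy is the more negative or less positive one.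

At B3LYP/def2-SVP, -30.5 kcal/mol is computed as the reaction energy of the cyclopropyl member, -32.8 kcal/mol as that of the 4-acetylphenyl member: the 4-acetylphenyl member is lower in reaction energy by 2.3 kcal/mol.

The cyclopropyl member has a reaction energy of -30.8 kcal/mol at B3LYP-D3(BJ)/def2-SVP, the 4-acetylphenyl member one of -32.8 kcal/mol: the 4-acetylphenyl member is lower in reaction energy by 2.0 kcal/mol.

The difference, the 4-acetylphenyl member's reaction energy less the cyclopropyl member's, is itself a reaction energy: that of a formal exchange, the 4-acetylphenyl member's reaction run forwards and the cyclopropyl member's run backwards.

Putting B3LYP-D3(BJ)/def2-SVP in place of B3LYP/def2-SVP shifts the cyclopropyl member's reaction energy by -0.3 kcal/mol and the 4-acetylphenyl member's by 0.0 kcal/mol; the difference was -2.3 kcal/mol and becomes -2.0 kcal/mol: a change of 0.3 kcal/mol.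

From 264 reactions of this class 368 pairs were formed and counted: this change of level shifts a reaction energy by 0.6 kcal/mol and the difference within a pair by 0.3 kcal/mol, median sizes; in eight pairs out of ten the difference changes by at most 0.6 kcal/mol; ranking is possible at B3LYP/def2-SVP for 310 pairs: at B3LYP-D3(BJ)/def2-SVP the ranking comes out the same in 297, opposite in none, too close to call in 13; this pair is part of that count.

In the case of one more pair from this class, estimate the difference at B3LYP-D3(BJ)/def2-SVP by the one at B3LYP/def2-SVP; eight times out of ten the two lie within 0.6 kcal/mol; the ranking is kept in 297 of 310 ranked pairs; the 0.3 kcal/mol of a difference compares with 0.6 kcal/mol for a reaction energy on its own: at least double; the accuracy of either level is not what these counts test.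

Held against that rule, this pair's difference changes by 0.3 kcal/mol, within the rule's 0.6 kcal/mol; and the 4-acetylphenyl member keeps the lower reaction energy from B3LYP/def2-SVP to B3LYP-D3(BJ)/def2-SVP.

How often such an estimate holds was counted on some computed cases of the class; for further cases it may hold less often.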